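`COc1cccc([C:5]2=[C:7](Cl)[CH2:2][C:9](=[O:8])[CH2:4]2)c1`

The reactant is a five-membered cyclic ketone with a ring double bond. Its carbonyl carbon C9 is flanked by two methylene carbons, C2 and C4. C2 is bonded to C7, which carries the chlorine, and C4 is bonded to C5, which carries the methoxyphenyl group; C5 and C7 share the double bond. The step runs `COc1cccc([C:5]2=[C:7](Cl)[CH2:2][C:9](=[O:8])[CH2:4]2)c1>>COc1cccc([C:5]([C:7](Cl)=[CH2:2])=[CH2:4])c1.[C-:9]#[O+:8]`. The step drawn here, read from left to right, is a cheletropic loss of carbon monoxide from a cyclic ketone to a diene. From the drawing, C2-C9 and C4-C9 break, C2-C7 and C5-C4 rise to double bonds, and C7-C5 drops to a single bond, while C9 leaves with O8.

From these structures the forecaster expected a single transition state and no intermediate, with the bonds changing in one stage along a concerted path. The forecaster estimated the barrier from the bonds traded, and it reasoned that two carbon-carbon sigma bonds would give way to one new pi bond and the extra bond order of carbon monoxide. The methoxyphenyl group and the chlorine were thought to help a little by delocalising the developing allylic character. The forecaster expected C2-C9 to stretch earlier than C4-C9 within that same stage. It reasoned that a break at C2-C9 would put radical-like character on C2, allylic across C7 and C5 with the aryl group at the far terminus. A break at C4-C9 would place the aryl group at the central allylic position, which would help less. The forecaster concluded that an endothermic step should pass a central transition state.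

The calculation follows this step along its whole path. Unless something else is named, an energy here is an electronic energy at B3LYP-D3(BJ)/def2-SVP in the gas phase, and a barrier is counted from the minimum at the reactant end of the path. The charges are IAO charges and the bond orders are of Wiberg's kind, in the IAO basis. At C9, the neighbours to watch are C2 and C4: 23% into the stretch of the path in which the bonds change, the electronic energy at B3LYP-D3(BJ)/def2-SVP in the gas phase stands at 38.5 kcal/mol above the minimum at the reactant end of the path; C2-C9 is 1.85 Å long (bond order 0.75), C4-C9 is 1.74 Å long (0.82).

Where does the transition state lie? The transition state lies at 52% of the stretch of the path in which the bonds change. On its position, the blind forecast that the transition state would be central holds: judged by how far the bond changes have come, the transition state is central. The climb to the transition state comes out as a barrier of 56.9 kcal/mol in electronic energy above the minimum at the reactant end of the path at B3LYP-D3(BJ)/def2-SVP in the gas phase. Beside it stands a barrier of 57.6 kcal/mol in electronic energy above the minimum at the reactant end of the path at ωB97M-V/def2-TZVP//B3LYP-D3(BJ)/def2-SVP in the gas phase. The blind forecast of 45.0 kcal/mol for the barrier in electronic energy above the minimum at the reactant end of the path at B3LYP-D3(BJ)/def2-SVP in the gas phase lies 11.9 kcal/mol under the calculated value.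

Do C2-C9 and C4-C9 change together or one after the other? C2-C9 is half changed at 45% of the stretch of the path in which the bonds change, and C4-C9 is half changed at 48% of that stretch. C2-C9 and C4-C9 are about equally far along at the transition state. The blind forecast that C2-C9 would change before C4-C9 along the path stays open: the calculation does not settle it.

Then the two bonds at C9 once more, C2-C9 and C4-C9: 75% into the stretch of the path in which the bonds change, the electronic energy at B3LYP-D3(BJ)/def2-SVP in the gas phase stands at 49.9 kcal/mol above the minimum at the reactant end of the path; C2-C9 is 2.42 Å long (bond order 0.14), C4-C9 is 2.36 Å long (0.16). The point at 75% of that stretch is not the path's end: its energy stands 19.8 kcal/mol above the minimum at the product end of the path. The step has a 30.1 kcal/mol reaction energy in electronic energy between the minima at the two ends of the path at B3LYP-D3(BJ)/def2-SVP in the gas phase. The blind forecast that the path would run in one stage holds: along the path the bonds change in one stage. With the geometries unchanged, a better level, ωB97M-V/def2-TZVP, gives this step a reaction energy of +24.7 kcal/mol.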